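The two reactants are `C[C:9](C)=[CH:2]N` and `C[C:4](C)=[NH:1]`. In the first, C9 carries two methyl groups and is double-bonded to C2, which bears one hydrogen and an amino group. In the second, C4 also carries two methyl groups and is double-bonded to N1, which has one hydrogen. The product `C[C:4]1(C)[NH:1][CH:2](N)[C:9]1(C)C` is a ring of four atoms, with the two dimethyl carbons as neighbours. To draw it, C4-C9 forms and N1-C2 forms, while C9-C2 drops to a single bond and C4-N1 drops to a single bond.

The forecaster reasoned that joining two double bonds into so small a ring has no good orbital match and would have to lean on polarity. It pictured C9 giving electrons to C4, and it thought that the charge pushed onto N1 would then close onto C2. The amino group on C2 was expected to support the positive charge building up there. On that reasoning C4-C9 should be the bond further along at the saddle point, and N1-C2 should remain the longer contact. The forecaster thought that four methyl groups around C4-C9 would keep that bond long and push the barrier up. It also argued that the methyl groups on C4 would make that carbon a weaker acceptor, and that separated charge would find poor support in the gas phase. The barrier was therefore expected to be high.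

The RGD1 data set reports no path followed from this saddle point at a DFT level; it assigned the saddle point to this reaction with a trained classifier. The saddle point and the energies are the set's: electronic energies at B3LYP-D3/TZVP in the gas phase, each side as the set optimised it, each molecule on its own. Ours, at B3LYP-D3(BJ)/def2-SVP on the set's geometries, are the bond orders (Wiberg, IAO basis) and the IAO charges.

The four reacting atoms form a ring of four at the saddle point, and the optimised structure has 2.02 Å for C4-C9 and 2.26 Å for N1-C2 at the transition state. On the carbon-carbon distance, the forecast of 2.15 Å for C4-C9 is 0.13 Å longer than the calculated value and counts as a hit. For the contact from nitrogen to carbon, the forecast of 2.35 Å for N1-C2 is 0.09 Å longer than the calculated value and counts as a hit. How much bonding stands behind these distances? The computed orders show C4-C9 with a bond order of 0.46 and N1-C2 with a bond order of 0.24. As shares of each bond's change, C4-C9 has made 49% of its change in bond order, and N1-C2 has made 25% of its change in bond order. The blind forecast that C4-C9 would be further along than N1-C2 at the transition state has the numbers leaning in its favour: they put C4-C9 ahead, though not by enough on every measure for a firm call. The two former double bonds appear as C9-C2 with a bond order of 1.10 at the transition state and C4-N1 with a bond order of 1.27. Where does that place the structure between the two sides? Overall, the two forming bonds have made 37% of their change in bond order on average, and the saddle point is early.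

Now the energies. The calculation finds a barrier of 54.3 kcal/mol above the separate reactants. Set against that number, the blind forecast of 35.0 kcal/mol for the barrier lies 19.3 kcal/mol under the calculated value. Comparing the two sides yields a reaction energy that comes to -1.5 kcal/mol. Opening the ring again meets a reverse barrier above the product that comes to 55.7 kcal/mol.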